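Let us start at the board with the chain as drawn, `[CH2:11]=[C:3](/[CH:4]=[CH:2]\[CH:10]=[CH:5]/[CH3:7])c1c(F)c(F)c(F)c(F)c1F`. We have a pentafluorophenyl ring on C3, and C3 also carries the methylene carbon C11 through a double bond. From C3 the chain runs on through C4, C2, C10 and C5, with double bonds at C4-C2 and C10-C5, and it ends in the methyl carbon C7. So the hydrogen that moves, H7, sits on C7 at one end of the conjugated system, and the aryl ring sits on C3, next to both carbons that receive H7 on the two paths. The ring itself changes no bond on either path.

Both paths take H7 off C7. In both, the H7-C7 bond breaks, C7-C5 rises to a double bond, C10-C2 rises to a double bond, C5-C10 drops to a single bond and C2-C4 drops to a single bond. The fork is where H7 lands. On the one-seven hydrogen shift to EZ-alkenes path it goes to the methylene end: H7-C11 forms, C4-C3 rises to a double bond and C3-C11 drops to a single bond. That path ends at `[CH2:7]=[CH:5]/[CH:10]=[CH:2]\[CH:4]=[C:3](/[CH3:11])c1c(F)c(F)c(F)c(F)c1F`. There C3 carries the ring and the new methyl group C11, and three double bonds stand in an unbroken row from C3 to C7. On the one-five hydrogen shift to Z-alkene path H7 goes to C4 itself: H7-C4 forms, C4 is saturated, and C3 keeps its double bond to C11. That path ends at `[CH2:7]=[CH:5]/[CH:10]=[CH:2]\[CH2:4]C(=C)c1c(F)c(F)c(F)c(F)c1F`. In that structure C4 separates the aryl-bearing alkene from the remaining diene.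

From the structures alone, what should happen? The forecaster judged that the extended conjugation of the reactant would be lost on the one-five path. It argued that the aryl-substituted alkene would be cut off from the remaining diene. The forecaster reasoned that some of that loss would already be felt at the transition state. It thought that the one-seven shift would keep a fully conjugated triene in its product. The forecaster expected that the one-seven path would have the lower barrier. The forecaster reasoned that the gap would combine the generic difference between the two shift types with the conjugation retained only on the one-seven side.

One convention goes on the board now: what follows is electronic energy at ωB97M-V/def2-TZVP on geometries from B3LYP-D3(BJ)/def2-SVP in the gas phase wherever nothing else is named, with each barrier counted from the reactant at its lowest located minimum. The blind forecast that the one-seven hydrogen shift to EZ-alkenes path would have the lower barrier holds: the barrier in electronic energy above the reactant at its lowest located minimum at ωB97M-V/def2-TZVP//B3LYP-D3(BJ)/def2-SVP in the gas phase on the one-seven hydrogen shift to EZ-alkenes path, 25.6 kcal/mol, is lower than that on the one-five hydrogen shift to Z-alkene path, 40.9 kcal/mol. On the size of the separation, the blind forecast of 10.0 kcal/mol for the gap by which the one-seven hydrogen shift to EZ-alkenes path would lie below the other, both barriers taken in electronic energy above the reactant at its lowest located minimum at ωB97M-V/def2-TZVP//B3LYP-D3(BJ)/def2-SVP in the gas phase, came out 5.3 kcal/mol too small.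

In the calculation, the barrier in electronic energy above the reactant at its lowest located minimum at ωB97M-V/def2-TZVP//B3LYP-D3(BJ)/def2-SVP in the gas phase of the one-five hydrogen shift to Z-alkene path lies 15.3 kcal/mol above that of the one-seven hydrogen shift to EZ-alkenes path. The one-seven hydrogen shift to EZ-alkenes path is favoured over the one-five hydrogen shift to Z-alkene path, of the paths computed. Let us put the two reaction energies beside these barriers: the reaction energy in electronic energy between the separate, relaxed molecules of the two sides at ωB97M-V/def2-TZVP//B3LYP-D3(BJ)/def2-SVP in the gas phase on the one-seven hydrogen shift to EZ-alkenes path, -2.4 kcal/mol, is lower than that on the one-five hydrogen shift to Z-alkene path, 2.4 kcal/mol. We also write up a second pair of barriers: the barrier in electronic energy above the reactant at its lowest located minimum at B3LYP-D3(BJ)/def2-SVP in the gas phase on the one-seven hydrogen shift to EZ-alkenes path, 19.1 kcal/mol, is lower than that on the one-five hydrogen shift to Z-alkene path, 38.9 kcal/mol.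

Now we draw the two saddle points, each with H7 between its two carbons. The bond orders are of Wiberg's kind, in the IAO basis, at B3LYP-D3(BJ)/def2-SVP. H7-C11 at the transition state of the one-seven hydrogen shift to EZ-alkenes path, 1.37 Å, and H7-C7, 1.36 Å, are about the same, and at the transition state of the one-seven hydrogen shift to EZ-alkenes path, H7-C7 and H7-C11 are about equally far along. Over on the other side of the board, H7-C4 at the transition state of the one-five hydrogen shift to Z-alkene path, 1.46 Å, is longer than H7-C7, 1.42 Å, and at the transition state of the one-five hydrogen shift to Z-alkene path, H7-C7 and H7-C4 are about equally far along. Taking the two saddle points side by side, the transition state is central in both paths, and the two paths are about the same in the mean share of their change in bond order that the two forming and breaking bonds have made and the synchronicity, all at the transition state.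

One bond breaks on both paths, and we can set it directly beside itself: H7-C7 at the transition state of the one-seven hydrogen shift to EZ-alkenes path, 1.36 Å, is shorter than that bond at the transition state of the one-five hydrogen shift to Z-alkene path, 1.42 Å.

Does the H7-C7 distance at the transition state go along with the barrier in this pair?

In this pair the lower barrier in electronic energy above the reactant at its lowest located minimum at ωB97M-V/def2-TZVP//B3LYP-D3(BJ)/def2-SVP in the gas phase goes with the shorter H7-C7 distance at the transition state.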